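`CS[C@@H:9]([CH2:3][CH:4]=[CH2:1])[CH:8]=[CH2:5]`

A: Start with what sits on C9 in `CS[C@@H:9]([CH2:3][CH:4]=[CH2:1])[CH:8]=[CH2:5]>>CS/[CH:9]=[CH:8]/[CH2:5][CH2:1][CH:4]=[CH2:3]`: a methylthio group, a hydrogen, the vinyl group made of C8 and C5, and the allyl group that begins at C3.

B: So C9 is a stereocentre that carries the sulfur, and both alkene arms hang from it?

A: Yes. C3 is a methylene between C9 and C4, and C4 is double-bonded to the methylene end C1. On the other arm, C8 is double-bonded to the methylene end C5.

B: Read along the carbons, then.

A: C1, C4, C3, C9, C8, C5: a chain of six carbons with a double bond at each end and the single bond C3-C9 in the middle.

B: What does the product side show?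

A: C1 and C5 are joined, and C3 and C9 are no longer joined. C3 is now a methylene end double-bonded to C4, and C9 carries the methylthio group and a hydrogen and is double-bonded to C8.

B: So one bond forms and one breaks?

A: Yes, C1-C5 forms and C3-C9 breaks in the same step.

B: Does the sulfur take part?

A: The sulfur stays bonded to C9 and to its methyl group on both sides of the arrow, and it lies outside the six reacting atoms. In the product the methylthio group stands trans to C5 across the C9-C8 double bond, and C9 is no stereocentre.

B: And the shape of the saddle point?

A: In the calculation the six reacting atoms form a ring at the transition state, a chair.

B: How high is the pass over that chair?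

A: Each number in a solvent rests on single points at the gas-phase geometries, in electronic energy at B3LYP-D3(BJ)/def2-SVP, and is set against the gas phase; the barrier is counted from the minimum at the reactant end of the path; up to 0.5 kcal/mol counts as about the same. The calculation finds a barrier of 30.6 kcal/mol in the gas phase.

B: In the conductor-like model acetonitrile raises the barrier by 0.7 kcal/mol and toluene raises it by 0.4 kcal/mol: the second counts as about the same as in the gas phase.

A: In SMD acetonitrile raises the barrier by 0.3 kcal/mol and toluene leaves it unchanged to the tenth of a kcal/mol: both count as about the same as in the gas phase.

B: The conductor-like model and SMD lie within 0.5 kcal/mol of each other in the barrier, for each solvent.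

A: Charges are IAO charges. The labelled atoms are the six chain carbons C1, C3, C4, C5, C8 and C9, and at them C1-C5 forms, C3-C9 breaks, C4-C3 rises to a double bond, C9-C8 rises to a double bond, C1-C4 drops to a single bond and C8-C5 drops to a single bond.

B: At the transition state the labelled atoms bear about as much charge, signs aside, as at the reactant end of the path. In every 100 steps computed alike whose labelled atoms bear about as much charge, signs aside, at the transition state, acetonitrile in the conductor-like model lowers the barrier in 48, raises it in 17 and leaves it about the same in 35: this step belongs to the 17 with the higher barrier; in SMD acetonitrile leaves this step's barrier about the same.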